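The forecaster could see the drawn structures, the bonds that change, the level, the medium and what was asked, and it could see no energy, no distance and no bond order of the calculation. The step under discussion is `[CH2:3]=[S+:1][O-:5].CCC(=O)/[CH:2]=[CH:7]\C>>CCC(=O)[C@H:2]1[CH2:3][S:1][O:5][C@H:7]1C`. The step drawn here, read from left to right, is a 1,3-dipolar cycloaddition of a sulfine (a thiocarbonyl oxide) to an alkene. Partner A is `[CH2:3]=[S+:1][O-:5]`, which bears S1, C3 and O5, and partner B is `C/[CH:7]=[CH:2]\C(=O)CC`, which bears C2 and C7.

Partner A carries a double bond between C3 and S1, a formal positive charge on S1 and a formal negative charge on O5. Partner B carries a propanoyl group on C2 and a methyl group on C7, and these two groups stand cis across the double bond C2-C7. Two bonds form in the drawing, C3-C2 and O5-C7, and a ring of five atoms closes: C2, C3, S1, O5 and C7. C3-S1 drops to a single bond, C2-C7 drops to a single bond, and the formal charges of partner A are gone in the product. The drawing leaves open how far each new bond has come at the transition state and how high the barrier stands.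

The forecaster pictured O5 as the electron-rich end of partner A and C7 as the electron-poor carbon of partner B. It reasoned that O5-C7 should therefore be the more advanced bond at the transition state, and that C3-C2 should stay noticeably longer. The forecaster expected the cis substituents on the alkene to raise the barrier somewhat. It judged partner A to be highly reactive. The forecaster concluded that both new bonds would still be fairly long at the transition state. It inferred that the expected imbalance between the two bonds and the expected barrier would make the transition state central. The forecaster guessed a value for the barrier and a length for each of the two forming bonds.

From this point the account rests on the calculation, and it begins with geometry. The optimised saddle point has a single imaginary frequency of 425i cm-1. Consider the carbon-carbon contact, where the structure has a C3-C2 distance of 2.28 Å at the transition state. The forecast of 2.35 Å for C3-C2 was 0.07 Å too long, which counts as a hit. On the oxygen side the computed geometry gives an O5-C7 distance of 2.09 Å. The forecast of 2.05 Å for O5-C7 was 0.04 Å too short, which counts as a hit. For scale, the product end of the path carries a C3-C2 distance of 1.54 Å at the product end of the path and an O5-C7 distance of 1.43 Å.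

The progress of each bond calls for a second measure, and the bond orders are of Wiberg's kind, in the IAO basis, at B3LYP-D3(BJ)/def2-SVP. The forming bonds show a C3-C2 bond order of 0.34 at the transition state and an O5-C7 bond order of 0.35. Among the bonds already drawn in the partners, the same structure has a C2-C7 bond order of 1.42, a C3-S1 bond order of 1.39 and an S1-O5 bond order of 1.13. Expressed as progress, the two forming bonds have made 35% of their change in bond order on average, and the structure has a synchronicity of 0.98 at the transition state. Along the path the bonds change in one stage. Next, the position of the saddle point on that path. The blind forecast that the transition state would be central does not hold: the transition state is early.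

The energies come next, and the level is ωB97M-V/def2-TZVP//B3LYP-D3(BJ)/def2-SVP in the gas phase and the energies are given in electronic energy, unless something else is named; a barrier is counted from the separated molecules. Across the whole step the calculation arrives at a reaction energy of -36.9 kcal/mol in electronic energy between the separate, relaxed molecules of the two sides at ωB97M-V/def2-TZVP//B3LYP-D3(BJ)/def2-SVP in the gas phase. For the frontier orbitals of the partners, the gap from the HOMO of partner B to the LUMO of partner A at B3LYP-D3(BJ)/def2-SVP, 4.4 eV, is smaller than the gap from the HOMO of partner A to the LUMO of partner B at B3LYP-D3(BJ)/def2-SVP, 5.8 eV. Taking the saddle point apart into its two distorted partners, the 12.3 kcal/mol of electronic energy to distort partner A, the 8.3 kcal/mol of electronic energy to distort partner B and the electronic interaction energy of -14.5 kcal/mol between them add up to the barrier of 6.1 kcal/mol in electronic energy above the separated molecules at B3LYP-D3(BJ)/def2-SVP in the gas phase. Going from the gas phase to the SMD (solvation model based on density) continuum model of acetonitrile at B3LYP-D3(BJ)/def2-SVP, in electronic energy, raises the barrier, counted from the separated molecules, by 1.4 kcal/mol. Going from the gas phase to the SMD (solvation model based on density) continuum model of toluene at B3LYP-D3(BJ)/def2-SVP, in electronic energy, moves the barrier, counted from the separated molecules, by 0.8 kcal/mol, which counts as about the same.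

The height of the barrier across the methods remains. With the saddle point and the minima on both sides kept as optimised at B3LYP-D3(BJ)/def2-SVP, the barrier in electronic energy above the separated molecules in the gas phase comes to 6.1 kcal/mol at B3LYP-D3(BJ)/def2-SVP, 9.4 kcal/mol at M06-2X/6-311+G(d,p), 8.5 kcal/mol at M06-2X/6-31G(d), 5.7 kcal/mol at PBE0-D3(BJ)/def2-SVP and 16.2 kcal/mol at ωB97M-V/def2-TZVP. The blind forecast of 16.0 kcal/mol for the barrier in electronic energy above the separated molecules at ωB97M-V/def2-TZVP//B3LYP-D3(BJ)/def2-SVP in the gas phase was 0.2 kcal/mol too low, which counts as a hit.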